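In `C[Si:1]Br.C1CC1[SiH3:4]>>C[Si@H:1](Br)[SiH2:4]C1CC1`, Si1 carries a methyl group and a bromine atom, and as drawn it holds no hydrogen. The second molecule has a three-membered carbon ring. That ring is attached to Si4, which also holds three hydrogens, H4 among them. Two bonds form, Si1-Si4 and Si1-H4, and Si4-H4 breaks, so H4 passes from Si4 to Si1. In the product as drawn, Si1 holds four different groups: the methyl group, the bromine atom, the former H4 and the silicon bearing the ring.

The step drawn here, read from left to right, is an insertion of a silylene into the Si-H bond of a hydrosilane. The silylene in this step bears a bromine atom on its silicon.

The saddle point and the minima on both sides were optimised at B3LYP-D3(BJ)/def2-SVP, and each other level in this discussion is a single point on those structures. Three questions stay open for this one saddle point. How high is the barrier at the level of the geometry? What number does each further level give? How large is the shift from the level of the geometry to each of the others?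

The setting, unless another is named: electronic energy, B3LYP-D3(BJ)/def2-SVP, the gas phase, with a barrier measured from the separated molecules. The optimised structures give a 3.6 kcal/mol barrier at B3LYP-D3(BJ)/def2-SVP in the gas phase, in electronic energy, above the separated molecules. For the step as a whole, the calculation has a reaction energy of -44.8 kcal/mol at B3LYP-D3(BJ)/def2-SVP in the gas phase, in electronic energy, between the separate, relaxed molecules of the two sides.

Changing the basis set alone yields a 2.7 kcal/mol barrier at B3LYP-D3(BJ)/def2-TZVP//B3LYP-D3(BJ)/def2-SVP in the gas phase, in electronic energy, above the separated molecules. The reaction is then assigned a reaction energy of -44.0 kcal/mol at B3LYP-D3(BJ)/def2-TZVP//B3LYP-D3(BJ)/def2-SVP in the gas phase, in electronic energy, between the separate, relaxed molecules of the two sides. From B3LYP-D3(BJ)/def2-SVP to B3LYP-D3(BJ)/def2-TZVP//B3LYP-D3(BJ)/def2-SVP the barrier, counted from the separated molecules, moves by 0.9 kcal/mol: the two values count as about the same; both barriers are in electronic energy in the gas phase.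

A second functional on that basis set brings a 2.8 kcal/mol barrier at M06-2X/def2-TZVP//B3LYP-D3(BJ)/def2-SVP in the gas phase, in electronic energy, above the separated molecules. Its single points also give a reaction energy of -42.8 kcal/mol at M06-2X/def2-TZVP//B3LYP-D3(BJ)/def2-SVP in the gas phase, in electronic energy, between the separate, relaxed molecules of the two sides. From B3LYP-D3(BJ)/def2-SVP to M06-2X/def2-TZVP//B3LYP-D3(BJ)/def2-SVP the barrier, counted from the separated molecules, moves by 0.8 kcal/mol: the two values count as about the same; both barriers are in electronic energy in the gas phase.

A third functional on that basis set brings a 1.7 kcal/mol barrier at ωB97X-D/def2-TZVP//B3LYP-D3(BJ)/def2-SVP in the gas phase, in electronic energy, above the separated molecules. Its value for the reaction is a reaction energy of -46.6 kcal/mol at ωB97X-D/def2-TZVP//B3LYP-D3(BJ)/def2-SVP in the gas phase, in electronic energy, between the separate, relaxed molecules of the two sides. From B3LYP-D3(BJ)/def2-SVP to ωB97X-D/def2-TZVP//B3LYP-D3(BJ)/def2-SVP the barrier, counted from the separated molecules, falls by 1.9 kcal/mol; both barriers are in electronic energy in the gas phase.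

How high does the saddle point stand over the two molecules once they have met? The calculation finds a 7.5 kcal/mol barrier at ωB97X-D/def2-TZVP//B3LYP-D3(BJ)/def2-SVP in the gas phase, in electronic energy, above the complex of the two partners.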